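Which groups sit on or next to the reacting atoms in `O=[C:6]=[CH:9]Cl.Fc1ccc([CH:2]=[O:3])cc1>>O=[C:6]1[C@@H:9](Cl)[C@H:2](c2ccc(F)cc2)[O:3]1`? On the side of `O=[C:6]=[CH:9]Cl`, C6 is the central carbon of the ketene: it carries a doubly bonded oxygen atom that stands outside the labelled set, and it has a double bond to C9. C9 bears one chlorine atom and one hydrogen atom, so the chlorine stands directly on a reacting atom. On the side of `[O:3]=[CH:2]c1ccc(F)cc1`, C2 is the carbonyl carbon of an aldehyde: it bears one hydrogen atom and a benzene ring. That ring has a fluorine atom para to C2, so the whole ring lies between the fluorine and the reacting carbon. O3 is the carbonyl oxygen and bears nothing further.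

The step drawn here, read from left to right, is a [2+2] cycloaddition of a ketene with a carbonyl compound to a beta-lactone.

Which bonds change between the labelled atoms? Two bonds form. C9-C2 joins the carbon bearing chlorine to the carbon bearing the aryl ring. C6-O3 joins the central carbon of the ketene to the oxygen of the aldehyde. C9-C6 drops to a single bond. C2-O3 drops to a single bond. Nothing is lost from either molecule as drawn: every atom of both partners is found again in the one product.

What does that product look like? The structure `O=[C:6]1[O:3][C@@H:2](c2ccc(F)cc2)[C@@H:9]1Cl` holds a four-membered ring of three carbons and one oxygen. Going round it, the atoms run C6, C9, C2, O3 and back to C6. C6 keeps its outer oxygen as a carbonyl group, and with O3 beside it the ring is a lactone. C9 keeps its chlorine and hydrogen, and C2 keeps its hydrogen and its fluorinated aryl ring. Both C9 and C2 are drawn as stereocentres.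

What flanks each new bond? C9-C2 has the chlorine at one end and the aryl ring at the other. C6-O3 has the outer carbonyl oxygen on its carbon end.

At B3LYP-D3(BJ)/def2-SVP in the gas phase: electronic energies, counted from the complex of the two partners; a bond's progress is the share made of its change in Wiberg bond order between the path's two ends. This step's barrier is 16.6 kcal/mol and its reaction energy -24.5 kcal/mol. The saddle point has C9-C2 at 2.57 Å (bond order 0.20) and C6-O3 at 1.62 Å (bond order 0.59).

At the saddle point the two forming bonds have come 38% of their way on the mean; its class, 342 steps computed alike, has a median of 34%, with eight of ten from 29% to 41%: this step lies inside that span. Cut in two at their median reaction energy, -30.7 kcal/mol, these steps part so: the more downhill half has its saddle points at a median of 32%, the other half at 36%: 4 points apart, the more downhill half the less far along, but step by step the tie is weak (a correlation of +0.33 between reaction energy and progress; under +0.50): in this class the two halves do not part clearly; this step is of the less downhill half. Three classes, computed alike and ordered by their median reaction energies, each with that median and, behind it, the median of how far the bonds have come at its saddle points: 205 steps of the kind a 1,3-dipolar cycloaddition of a nitrile sulfide to an alkyne: -75.4 kcal/mol, 18%; this step's own class, 342 steps: -30.7 kcal/mol, 34%; 58 steps of the kind a 1,5-electrocyclisation of a vinyldiazo compound to a 3H-pyrazole: -2.4 kcal/mol, 41%. Eight of ten or more of the steps of this step's class keep within 7 points of its median; allow for as much on a next step of the class. At the more reliable ωB97M-V/def2-TZVP the median reaction energy for the 1,3-dipolar cycloaddition of a nitrile sulfide to an alkyne would be about -83 kcal/mol in place of -75.4 kcal/mol. At ωB97M-V/def2-TZVP the median reaction energy for the 1,5-electrocyclisation of a vinyldiazo compound to a 3H-pyrazole would be about -9 kcal/mol in place of -2.4 kcal/mol.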